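The question asks what happens, bond by bond, when `O=[C:6]=[CH:1]Cl` and `CC(C)[CH:3]=[O:2]` combine to `CC(C)[C@@H]1OC(=O)[C@@H]1Cl`, and how high the barrier of that step is.

Two bonds have to be made, C1-C3 and C6-O2. None has to be broken outright: C1-C6 drops to a single bond, and C3-O2 drops to a single bond. The labels show where each atom stands. In `O=[C:6]=[CH:1]Cl`, C1 carries the chlorine and a hydrogen and is doubly bonded to C6, and C6 is doubly bonded to an oxygen atom as well. In `CC(C)[CH:3]=[O:2]`, C3 carries an isopropyl group and a hydrogen and is doubly bonded to O2. In `CC(C)[C@H:3]1[C@@H:1](Cl)[C:6](=O)[O:2]1`, C1 is joined to C3, C3 to O2, O2 to C6 and C6 back to C1, so a ring closes through all four labelled atoms. The drawn product holds a four-membered ring. The chlorine remains on C1, the isopropyl group remains on C3, and the oxygen atom outside the ring remains doubly bonded to C6. C1 and C6 come from `O=[C:6]=[CH:1]Cl`, C3 and O2 from `CC(C)[CH:3]=[O:2]`, and each new bond joins an atom of one partner to an atom of the other. C1 and C3 each end up with four different groups, so the drawn product has two stereocentres.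

Three questions stay open. How high is the barrier? Where on the path does the transition state lie, nearer the reactant end or the product end? Do the two new bonds change together or one after the other?

Two conventions come in here. Energies are given in electronic energy at B3LYP-D3(BJ)/def2-SVP in the gas phase, unless something else is named, and a barrier is counted from the complex of the two partners. By bond order is meant the Wiberg bond order in the IAO basis.

The path is followed from the reactant end, and the place to stop at is the saddle point between the two partners and the ring. The transition state comes at 25% of the stretch of the path in which the bonds change. What there is to look at in the molecule there are the two gaps that the new bonds have to span, C1-C3 on the carbon side and C6-O2 on the oxygen side: at 25% of the stretch of the path in which the bonds change the electronic energy at B3LYP-D3(BJ)/def2-SVP in the gas phase is 19.2 kcal/mol above the complex of the two partners, with C1-C3 at 2.32 Å (bond order 0.26), C6-O2 at 1.81 Å (0.41). The height of the step comes out as a 19.2 kcal/mol barrier in electronic energy above the complex of the two partners at B3LYP-D3(BJ)/def2-SVP in the gas phase. Beside it, the calculation gives a 21.3 kcal/mol barrier in electronic energy above the complex of the two partners at ωB97M-V/def2-TZVP//B3LYP-D3(BJ)/def2-SVP in the gas phase. Judged by how far the bond changes have come, the transition state is early.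

The next thing to look at is how the two new bonds share the path. Along the path the bonds change in one stage. On that stretch, C1-C3 is half changed at 37% of the stretch of the path in which the bonds change, and C6-O2 is half changed at 31% of that stretch.

The place left to look at is the product end of the stretch, with the same two ring bonds, C1-C3 and C6-O2: at 98% of the stretch of the path in which the bonds change the electronic energy at B3LYP-D3(BJ)/def2-SVP in the gas phase is 18.8 kcal/mol below the complex of the two partners, with C1-C3 at 1.60 Å (bond order 0.93), C6-O2 at 1.38 Å (0.99).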